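Which bonds change when this sulfonium ylide gives its products, and what sits at the reacting atoms?

Take the reaction as drawn: `Brc1ccc([S@+:8]([CH2-:2])[CH2:4][CH3:7])cc1>>Brc1ccc([S:8][CH3:2])cc1.[CH2:4]=[CH2:7]`. On the left, S8 carries a formal positive charge and three groups: a para-bromophenyl ring, the methylene carbon C2 with a formal negative charge, and an ethyl group bound through C4, whose methyl end C7 bears H7. The bromine stands para to the sulfur on the ring.

The step drawn here, read from left to right, is an alpha',beta elimination of a free sulfonium ylide over five centres, the ylide carbon taking the beta hydrogen, giving an alkene and a sulfide.

The right side holds two neutral molecules. One is the sulfide `[CH3:2][S:8]c1ccc(Br)cc1`, para-bromophenyl methyl sulfide, in which C2 is now a methyl carbon holding the former H7. The other is ethene, `[CH2:4]=[CH2:7]`, made up of C4 and C7.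

H7 passes from C7 to C2: H7-C2 forms and H7-C7 breaks. That is the one new single bond, and it comes with one of the two bonds that are lost. The other lost bond is C4-S8, which breaks and parts the ethyl carbons from the sulfur. C7-C4 rises to a double bond. The formal charges on S8 and C2 are gone on the product side, and S8 there has two substituents, with no configuration drawn at it.

The two levels differ in how the energy is computed, not in the structures: the geometries are those of B3LYP-D3(BJ)/def2-SVP; by reaction energy is meant the difference between the separate, relaxed molecules of the two sides; the comparison is of electronic energies in the gas phase. The reaction energy of this step is -36.2 kcal/mol at B3LYP/def2-SVP, -29.8 kcal/mol at B3LYP-D3(BJ)/def2-SVP: the reaction energy shifts by +6.4 kcal/mol. Within the class, over 62 counted steps, the median shift is +7.5 kcal/mol and eight of ten fall between +5.4 kcal/mol and +10.6 kcal/mol; not among those counted, this step lies inside that span. On a further step of the class, the reaction energy at B3LYP-D3(BJ)/def2-SVP is estimated as the one at B3LYP/def2-SVP plus 7.5 kcal/mol, with a margin of 3.1 kcal/mol (how far that span reaches from its median); the margin tells how well the one level can stand in for the other in this class, not how accurate either is. Applied to this step, the rule turns -36.2 kcal/mol into -28.7 kcal/mol (plus 7.5 kcal/mol); at B3LYP-D3(BJ)/def2-SVP the calculation gives -29.8 kcal/mol, a gap of 1.1 kcal/mol, inside the margin; the rule aside, 6.4 kcal/mol separates the value at B3LYP/def2-SVP from the value at B3LYP-D3(BJ)/def2-SVP.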